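`[CH2:4]=[O+:7][O-:1].FC(F)(F)C(F)(F)[CH:9]=[CH2:8]>>FC(F)(F)C(F)(F)[C@@H:9]1[O:1][O:7][CH2:4][CH2:8]1`

`[CH2:4]=[O+:7][O-:1].N#Cc1ccc([CH:9]=[CH2:8])cc1>>N#Cc1ccc([C@H:9]2[O:1][O:7][CH2:4][CH2:8]2)cc1`

Taken from left to right as drawn, each of the two reactions is a 1,3-dipolar cycloaddition of a carbonyl oxide to an alkene.

One swap separates the two: the group on C9 is pentafluoroethyl in the pentafluoroethyl member and 4-cyanophenyl in the 4-cyanophenyl member. On the left-hand side of each reaction stand two separate molecules. One is the carbonyl oxide, the same in both members: C4 double-bonded to O7, with the positive charge on O7 and the negative charge on O1. The other is an alkene: C8, a methylene end, double-bonded to C9, which carries the group and one hydrogen. On the right-hand side of each stands one neutral molecule with a five-membered ring. Its ring atoms, in order, are C9, O1, O7, C4 and C8.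

For both members at once: C4-C8 forms and O1-C9 forms, and these two new bonds close the ring. C4-O7 drops to a single bond, and C8-C9 drops to a single bond. The group sits directly on C9 on both sides, an atom whose bonds change. In the pentafluoroethyl member it is attached through its difluorinated carbon, with the trifluoromethyl end one carbon further off. In the 4-cyanophenyl member it is attached through a carbon of the phenyl ring, and the cyano group stands further off, at the opposite position of that ring.

The structures of reactants and products were optimised once, at B3LYP-D3(BJ)/def2-SVP, and both levels use them; two reaction energies within 1.0 kcal/mol of each other are too close to call; otherwise the more negative one is named as the lower; what is compared throughout is the electronic reaction energy in the gas phase; either member's reaction energy is a difference between the separate, relaxed molecules of the two sides: right-hand side less left-hand side.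

The pentafluoroethyl member has a reaction energy of -68.6 kcal/mol at B3LYP-D3(BJ)/def2-SVP, the 4-cyanophenyl member one of -65.8 kcal/mol; the pentafluoroethyl member's reaction energy is the lower of the two, by 2.8 kcal/mol.

The pentafluoroethyl member's reaction energy at ωB97M-V/def2-TZVP amounts to -70.8 kcal/mol, the 4-cyanophenyl member's to -70.4 kcal/mol, 0.4 kcal/mol from each other: no lower member is named.

Subtracting the pentafluoroethyl member's reaction energy from the 4-cyanophenyl member's gives the energy of a formal exchange: the 4-cyanophenyl member's reaction forwards, the pentafluoroethyl member's backwards.

On going from B3LYP-D3(BJ)/def2-SVP to ωB97M-V/def2-TZVP the reaction energy of the pentafluoroethyl member shifts by -2.2 kcal/mol, the one of the 4-cyanophenyl member by -4.6 kcal/mol; that takes the difference from +2.8 kcal/mol to +0.4 kcal/mol: a change of 2.4 kcal/mol.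

From 175 reactions of this class 196 pairs were formed and counted: the median sizes are 4.2 kcal/mol for the shift of a reaction energy and 0.9 kcal/mol for the change of a difference; in eight pairs out of ten the change stays at 1.5 kcal/mol or less; 136 pairs can be ranked at B3LYP-D3(BJ)/def2-SVP, and at ωB97M-V/def2-TZVP the ranking is unchanged in 116, reversed in none and lost, as too close, in 20; this pair is one of the pairs counted for the class.

Looking ahead to the next pair of this class, the difference at ωB97M-V/def2-TZVP can be put equal to the one at B3LYP-D3(BJ)/def2-SVP, a rule that is off by 1.5 kcal/mol or less eight times out of ten; the lower member stays the lower in 116 of 136 pairs that can be ranked; for a single reaction energy the median shift is 4.2 kcal/mol: at least twice a difference's 0.9 kcal/mol; the counts compare one setting with the other and give no verdict on either level.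

In this pair the difference changes by 2.4 kcal/mol, outside the rule's 1.5 kcal/mol; at B3LYP-D3(BJ)/def2-SVP the lower reaction energy belongs to the pentafluoroethyl member; at ωB97M-V/def2-TZVP the call is too close.

How often such an estimate holds was counted on some computed cases of the class; for further cases it may hold less often.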